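Let us put the step on the board: `Cl[C:5]1=[CH:6]C[CH:3]=[CH:1]1.CC[C:4](C)=[S:7]>>CC[C@@:4]1(C)[C@H:3]2C[C@H:6]([C:5](Cl)=[CH:1]2)[S:7]1`. Two bonds have to be made: C3-C4 forms and C6-S7 forms. No bond breaks as drawn. The rest of the change is in the bond orders: C4-S7 drops to a single bond, C3-C1 drops to a single bond, C5-C6 drops to a single bond, and C1-C5 rises to a double bond. C5 carries the chlorine, and C4 carries a methyl and an ethyl group. As drawn, from left to right, this step is a hetero-Diels-Alder reaction of a diene with a thiocarbonyl compound. The transition state has a ring of six reacting atoms and is exo, with ethyl as the reference group.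

Now we come to our real question. How high is the barrier, and what do we mean by that word? Which number do we write beside this one saddle point, and how far does it move when we change the kind of energy or the level?

We begin by fixing a convention: unless something else is named, barriers are counted from the separated molecules and given in electronic energy, in the gas phase, at ωB97M-V/def2-TZVP//B3LYP-D3(BJ)/def2-SVP. For our saddle point, the calculation gives a 10.1 kcal/mol barrier at ωB97M-V/def2-TZVP//B3LYP-D3(BJ)/def2-SVP in the gas phase, in electronic energy, above the separated molecules.

Let us walk along the kinds of energy from there, keeping that bare number in view. Next on the board comes an 11.9 kcal/mol barrier at ωB97M-V/def2-TZVP//B3LYP-D3(BJ)/def2-SVP in the gas phase, in electronic energy with zero-point energy, above the separated molecules. Beside it we write an 11.2 kcal/mol barrier at ωB97M-V/def2-TZVP//B3LYP-D3(BJ)/def2-SVP in the gas phase, in enthalpy, above the separated molecules. Then we have a 25.8 kcal/mol barrier at ωB97M-V/def2-TZVP//B3LYP-D3(BJ)/def2-SVP in the gas phase, in free energy (harmonic, 1 atm), above the separated molecules.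

The treatment of low modes after Grimme gives each vibration an entropy between that of a harmonic oscillator and that of a free rotor, closer to the rotor the softer the vibration, while zero-point energy and enthalpy stay harmonic. On the board, that entry is a 26.0 kcal/mol barrier at ωB97M-V/def2-TZVP//B3LYP-D3(BJ)/def2-SVP in the gas phase, in free energy (low modes after Grimme, 1 atm), above the separated molecules.

The last choice among the kinds of energy is the standard state. Here we note a 23.9 kcal/mol barrier at ωB97M-V/def2-TZVP//B3LYP-D3(BJ)/def2-SVP in the gas phase, in free energy (harmonic, 1 M), above the separated molecules. Its counterpart is a 24.1 kcal/mol barrier at ωB97M-V/def2-TZVP//B3LYP-D3(BJ)/def2-SVP in the gas phase, in free energy (low modes after Grimme, 1 M), above the separated molecules.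

Now we hold the geometries still and let the level vary. Keeping the structures of the saddle point and of the minima on both sides as B3LYP-D3(BJ)/def2-SVP gave them, the barrier in electronic energy above the separated molecules in the gas phase is 4.3 kcal/mol at B3LYP-D3(BJ)/def2-SVP, 8.3 kcal/mol at B3LYP-D3(BJ)/def2-TZVP, 7.0 kcal/mol at M06-2X/6-31G(d), 2.4 kcal/mol at PBE0-D3(BJ)/def2-SVP and 10.1 kcal/mol at ωB97M-V/def2-TZVP. Each of these can also go up as a shift from the level that supplied the geometries. With B3LYP-D3(BJ)/def2-SVP as the reference, B3LYP-D3(BJ)/def2-TZVP//B3LYP-D3(BJ)/def2-SVP gives a barrier, counted from the separated molecules, that is 4.0 kcal/mol higher, in electronic energy in the gas phase. Next, with B3LYP-D3(BJ)/def2-SVP as the reference, M06-2X/6-31G(d)//B3LYP-D3(BJ)/def2-SVP gives a barrier, counted from the separated molecules, that is 2.7 kcal/mol higher, in electronic energy in the gas phase. Likewise, with B3LYP-D3(BJ)/def2-SVP as the reference, PBE0-D3(BJ)/def2-SVP//B3LYP-D3(BJ)/def2-SVP gives a barrier, counted from the separated molecules, that is 1.9 kcal/mol lower, in electronic energy in the gas phase.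

That leaves the question of where the step leads. The step ends with a reaction energy of -23.0 kcal/mol at ωB97M-V/def2-TZVP//B3LYP-D3(BJ)/def2-SVP in the gas phase, in electronic energy, between the minima at the two ends of the path. We also note a reaction energy of -17.9 kcal/mol at B3LYP-D3(BJ)/def2-SVP in the gas phase, in electronic energy, between the minima at the two ends of the path.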